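Reading the groups off the drawn structures: `C1COC(/[C:3](=[CH:9]/[CH:2]=[CH2:1])[CH:4]=[CH2:7])O1>>C1COC([C:3]2=[CH:4][CH2:7][CH2:1][CH:2]=[CH:9]2)O1`. The step drawn here, read from left to right, is a 6 pi electrocyclic ring closure. The one substituent on the reactant is a dioxolane ring, five-membered, with two oxygens and three carbons. It is joined to C3 through its acetal carbon, the unlabelled carbon between the two oxygens, and that acetal carbon carries one hydrogen. C3 itself bears no hydrogen: its neighbours are the acetal carbon, C9 through a double bond and C4 through a single bond. Neither ring oxygen is bonded to a labelled atom; each stands two bonds away from C3.

The labelled carbons make one unbranched chain, running C1, C2, C9, C3, C4, C7. Three double bonds lie along it, C1-C2, C9-C3 and C4-C7, with single bonds C2-C9 and C3-C4 between them, so the reactant is a hexatriene with the dioxolane ring on an inner carbon of its central double bond. The chain ends, C1 and C7, are unsubstituted methylene ends with two hydrogens each. C2, C9 and C4 each carry one hydrogen and nothing else.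

One bond forms: C1-C7, joining the two methylene ends, and that closes the chain on itself. No bond breaks outright, and nothing in the dioxolane ring changes. The other five changes are changes of order along the chain. C2-C9 rises to a double bond, and C3-C4 rises to a double bond. C1-C2 drops to a single bond, C9-C3 drops to a single bond, and C4-C7 drops to a single bond.

The product is a cyclohexadiene, a new ring of six carbons. Its new bond C1-C7 links two ring methylenes, and C3 now bears the dioxolane ring on a ring double bond to C4.

Both barriers count from the reactant at its lowest located minimum, at B3LYP-D3(BJ)/def2-SVP, with geometries and harmonic frequencies of that level, as an ideal gas at 298.15 K and 1 atm; in this class one molecule passes through the saddle point. The Gibbs free energy of activation is the electronic barrier plus the changes in zero-point energy and thermal enthalpy, plus the entropy term, which is minus the temperature times the change in entropy. 27.8 kcal/mol in electronic energy, 28.0 kcal/mol in free energy: a correction of +0.2 kcal/mol. By itself the entropy term is +1.2 kcal/mol: on one molecule's way to the saddle point, translation and nearly all rotation stay as they were. 173 reactions counted for the class: a median correction of +0.8 kcal/mol, four in five between 0.0 kcal/mol and +1.3 kcal/mol; here it lies inside that range. A margin of 0.8 kcal/mol around the electronic barrier plus 0.8 kcal/mol took in at least four in five of these reactions: keep it for a further reaction. 27.8 kcal/mol plus 0.8 kcal/mol makes 28.6 kcal/mol; computed: 28.0 kcal/mol; the gap, 0.6 kcal/mol, lies inside the margin.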